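`C=[CH:1][O:2][CH2:4][O:6]C(C)(C)O`

The ring of atoms in which the bonds change is a ring of four atoms at the saddle point, C1, O2, C4 and O6, in the reaction `C=[CH:1][O:2][CH2:4][O:6]C(C)(C)O>>C=[CH:1][O:6]C(C)(C)O.[O:2]=[CH2:4]`. The bonds that change in this step: a carbon-oxygen bond forms, two carbon-oxygen bonds break and a carbon-oxygen single bond becomes a double bond; the members of its class, steps that start from one molecule, drawn from two public data sets and recomputed here, share this pattern. The class takes in which changing bonds share an atom and leaves out all else in a structure; in size the members go up to 10 non-hydrogen atoms.

What is the starting molecule? It is one open chain, `C=[CH:1][O:2][CH2:4][O:6]C(C)(C)O`. C1 bears one hydrogen and a double bond to a terminal methylene carbon, and its remaining bond goes to O2. O2 links C1 to C4. C4 is a methylene carbon with two hydrogens, bonded to O2 and O6. O6 is also bonded to a carbon that carries two methyl groups and a hydroxyl group.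

Which bonds change? C1-O6 forms. C1-O2 breaks, C4-O6 breaks, and C4-O2 rises to a double bond.

What comes out? Two molecules do. In `C=[CH:1][O:6]C(C)(C)O` the new bond is C1-O6, and C1 bears O6 in place of O2. The other molecule, `[O:2]=[CH2:4]`, is formaldehyde: C4 bears two hydrogens and a double bond to O2.

The two barriers are taken from the minimum at the reactant end of the path; one level serves throughout, B3LYP-D3(BJ)/def2-SVP in the gas phase, for geometries and harmonic frequencies too; in this class one molecule passes through the saddle point. The zero-point energy is the vibrational energy left at absolute zero; the saddle point's share less the starting point's is added to the electronic barrier. In electronic energy the barrier is 71.1 kcal/mol, with zero-point energy 68.3 kcal/mol: this step's correction comes to -2.8 kcal/mol. The class is counted over 110 steps: their median correction is -2.7 kcal/mol, and four in five of them fall between -3.4 kcal/mol and -1.6 kcal/mol; the step told here lies inside that range. Taking 2.7 kcal/mol off the electronic barrier of each of these steps gave the one with zero-point energy to within 1.1 kcal/mol in at least four cases in five: the margin to keep. On this step the rule predicts 68.4 kcal/mol, the calculation finds 68.3 kcal/mol, 0.1 kcal/mol away, inside the margin.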